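Notes for later; this one starts from the drawing. The reactant, `CC(C)(C)[C@@:4]1(C)[CH:9]=[CH:3][CH2:1][S:2]1(=O)=O`, is a five-membered ring of four carbons and one sulfur. Going round from S2, the ring runs C4, C9, C3, C1 and back to S2. S2 carries two oxygens and has two carbon neighbours in the ring. C4 bears a tert-butyl group and a methyl group, and it is a stereocentre. C1, on the other side of sulfur, is a methylene. C9 and C3 each carry one hydrogen and are joined by the ring's double bond.

Now the whole step: `CC(C)(C)[C@@:4]1(C)[CH:9]=[CH:3][CH2:1][S:2]1(=O)=O>>CC(C)(C)/[C:4](C)=[CH:9]\[CH:3]=[CH2:1].O=[S:2]=O`. As drawn, from left to right, this step is a cheletropic loss of sulfur dioxide from a 3-sulfolene to a diene.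

Reading the two sides against each other: C4-S2 breaks and C1-S2 breaks, two bonds lost at sulfur, and S2 leaves with its two oxygens. In the carbon chain that remains, C4-C9 rises to a double bond, C3-C1 rises to a double bond, and C9-C3 drops to a single bond. The chain now has a double bond at each end and a single bond in the middle. The tert-butyl and methyl groups stay on C4, and the stereocentre there is gone on the right-hand side. No two atoms that were apart end up bonded.

What is open? How high is the barrier? Where along the path does the transition state lie, and how much bond order do C4-S2 and C1-S2 each have there? At what point of the stretch does each of those two bonds reach the midpoint of its change? What sort of path is it, one stage or more? Where does the product end lie in energy against the reactant end?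

Two conventions to fix here. Unless something else is named, an energy here is an electronic energy at B3LYP-D3(BJ)/def2-SVP in the gas phase, and a barrier is counted from the minimum at the reactant end of the path. By bond order is meant the Wiberg bond order in the IAO basis.

Position of the saddle point comes next. The transition state comes at 56% of the stretch of the path in which the bonds change. The thing to look at there is sulfur and its grip on C4 and on C1, each with its length and bond order. 56% into the stretch of the path in which the bonds change, the electronic energy at B3LYP-D3(BJ)/def2-SVP in the gas phase stands at 26.6 kcal/mol above the minimum at the reactant end of the path; C4-S2 is 2.52 Å long (bond order 0.24), C1-S2 is 2.36 Å long (0.31). The climb comes out as a barrier in electronic energy above the minimum at the reactant end of the path at B3LYP-D3(BJ)/def2-SVP in the gas phase that comes to 26.6 kcal/mol. Beside it, the calculation has a barrier in electronic energy above the minimum at the reactant end of the path at ωB97M-V/def2-TZVP//B3LYP-D3(BJ)/def2-SVP in the gas phase that comes to 41.4 kcal/mol.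

Next, each carbon-sulfur bond taken by itself: C4-S2 reaches half of its change at 42% of the stretch of the path in which the bonds change, and C1-S2 reaches half of its change at 51% of that stretch. Is this transition state nearer the start or the finish of the bond changes? Judged by how far the bond changes have come, the transition state is late. As for the shape of the whole profile, the path runs in one stage.

Now the other edge of the stretch, with the eye on the same two contacts of sulfur. 99% into the stretch of the path in which the bonds change, the electronic energy at B3LYP-D3(BJ)/def2-SVP in the gas phase stands at 19.1 kcal/mol above the minimum at the reactant end of the path; C4-S2 is 2.84 Å long (bond order 0.06), C1-S2 is 2.86 Å long (0.07). At 99% of that stretch the path is not yet at its end: the energy there lies 12.2 kcal/mol above the minimum at the product end of the path. The calculation finds a reaction energy in electronic energy between the minima at the two ends of the path at B3LYP-D3(BJ)/def2-SVP in the gas phase that comes to 6.9 kcal/mol. B3LYP-D3(BJ)/def2-SVP puts this step's reaction energy too low: on the same geometries ωB97M-V/def2-TZVP gives +18.1 kcal/mol.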